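Notes to self on a hydrogen shift inside an aziridine. The reactant is `[H]/N=C1\OC[C@@]12CN2`, with labels `[H]/N=C1\OC[C@]12[NH:7][CH2:4]2`. Reading the drawing: a three-membered ring of the spiro carbon, the nitrogen N7 and the methylene carbon C4 sits on a second ring, four-membered, made of the spiro carbon, a methylene carbon, the ring oxygen and the carbon bearing the exocyclic imine. N7 carries one hydrogen at the start. C4 carries two, and H4 is one of them.

The product is `[H]/N=C1\OC[C@]12[NH2+:7][CH-:4]2`. Both rings are still there, and the imine is untouched. What has changed is where H4 sits. C4-H4 breaks and N7-H4 forms. N7 now has two hydrogens and a formal positive charge, while C4 keeps one hydrogen and takes a formal negative charge. The two charged atoms are direct neighbours, so H4 moves between bonded atoms, and the reacting atoms N7, C4 and H4 form a ring of three atoms at the transition state.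

How high is the barrier for such a shift, and what can be said before this case itself is treated? That calls for a set of related reactions.

The class is defined by the bonds that form and break (N7-H4 forms, and C4-H4 breaks), by one reactant molecule and by the data set of Grambow, Pattanaik and Green, computed anew at B3LYP-D3(BJ)/def2-SVP; nothing else is shared by rule. The numbers of the class are counted over 52 of the reactions of this class from the data set of Grambow, Pattanaik and Green that we have computed anew, drawn by lot, each with a path of our own that joins its two ends.

Before leaning on the card I want to know how close it comes on its own members. The test yields a mean absolute error of 6.9 kcal/mol for the card's own estimate of the barrier in electronic energy (the median of the other members), each member left out in turn. Counting the close hits, for 13% of the members the left-out estimate lies within two kcal/mol of the calculated barrier. Worth keeping in mind when I reuse this card.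

On conventions, what follows is electronic energy at ωB97M-V/def2-TZVP on geometries from B3LYP-D3(BJ)/def2-SVP in the gas phase wherever nothing else is named, with each barrier counted from the minimum at the reactant end of the path.

The anchor is a median barrier of the class of 69.9 kcal/mol in electronic energy above the minimum at the reactant end of the path. That number is a median, and it is not this reaction's barrier.

Now this reaction. For the barrier, the class card's estimate of 70.0 kcal/mol for the barrier in electronic energy above the minimum at the reactant end of the path at ωB97M-V/def2-TZVP//B3LYP-D3(BJ)/def2-SVP in the gas phase, made without this reaction, came out 4.0 kcal/mol too high.

The computed path itself has a barrier of 66.0 kcal/mol in electronic energy above the minimum at the reactant end of the path at ωB97M-V/def2-TZVP//B3LYP-D3(BJ)/def2-SVP in the gas phase. Where does the charge-separated product end up relative to the reactant? The two ends are separated by a reaction energy of 50.5 kcal/mol in electronic energy between the minima at the two ends of the path at ωB97M-V/def2-TZVP//B3LYP-D3(BJ)/def2-SVP in the gas phase. As for where on the path the top lies, the saddle point is central.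

Lengths to finish. For the forming bond the card spans a 10th-percentile N7-H4 length of 1.15 Å at the transition states of the class and a 90th-percentile N7-H4 length of 1.27 Å. For the breaking bond it has a median C4-H4 length of 1.39 Å and a 90th-percentile C4-H4 length of 1.57 Å. What does the card say for this reaction's own two bonds? For the bond to nitrogen, the class card's estimate of 1.18 Å for N7-H4 at the transition state, made without this reaction, came out exactly right. For the bond to carbon, the class card's estimate of 1.39 Å for C4-H4 at the transition state, made without this reaction, came out exactly right. The optimised saddle point has lengths of 1.18 Å for N7-H4 and 1.39 Å for C4-H4 at the transition state.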